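In `C[C:6]#[CH:2].CCC[S:7][OH:8]>>CCC[S@@:7](/[CH:2]=[CH:6]/C)=[O:8]` the bonds to be made are C6-H8 and C2-S7, and the bond to be broken is O8-H8. As drawn, from left to right, this step is a syn addition of a sulfenic acid to an alkyne over five centres, giving the vinyl sulfoxide. The alkyne is propyne: C2 is its terminal carbon and bears one hydrogen, and C6 is its inner carbon and bears the methyl group. The sulfenic acid carries a propyl chain on S7, and S7 is bonded to O8, which bears H8. H8 leaves O8 for C6, and S7 bonds to C2, the terminal carbon of the alkyne. C6-C2 is drawn triple in the alkyne and double in the product. In the vinyl sulfoxide, C6 bears the former H8 beside its methyl group, S7 carries a double bond to O8, and S7 and the methyl group stand trans across C6-C2. The two barriers told here count from the separated molecules; in this class two molecules meet at the saddle point; all at B3LYP-D3(BJ)/def2-SVP, geometries and harmonic frequencies too, as ideal gases at 298.15 K and 1 atm each. To the electronic barrier are added the changes in zero-point energy and thermal enthalpy and the entropy term, which is minus the temperature times the change in entropy. This step has an electronic barrier of 11.8 kcal/mol; in free energy it stands at 21.6 kcal/mol: a correction of +9.8 kcal/mol. Two molecules become one unit at the saddle point, so free motion turns into vibration: the entropy term alone comes to +11.6 kcal/mol. Over 338 counted steps of the class: a median correction of +10.7 kcal/mol, +9.4 kcal/mol to +12.2 kcal/mol for four in five; this step's correction lies inside that range. The rule to carry over: electronic barrier plus 10.7 kcal/mol gives the barrier in free energy, within 1.5 kcal/mol for at least four in five counted steps. Applied here the rule yields 22.5 kcal/mol, the calculation 21.6 kcal/mol; that leaves 0.9 kcal/mol, which is inside the margin.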